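Start with what sits at the reacting atoms in `CC(=O)/[CH:3]=[N+:5](/C)[O-:8].COC[N:4]=[CH2:1]>>COC[N:4]1[C@H:3](C(C)=O)[N:5](C)[O:8][CH2:1]1`. The step drawn here, read from left to right, is a 1,3-dipolar cycloaddition of a nitrone to an imine. On the nitrone, the carbon C3 carries one hydrogen and an acetyl group, whose carbonyl carbon is bonded directly to C3. Its neighbour N5 carries a methyl group and a formal positive charge, and O8, bonded to N5, carries the formal negative charge. On the imine, N4 bears a methoxymethyl group, and C1 is a methylene end with two hydrogens. Two bonds form: C3-N4 joins the acetyl-bearing carbon of the nitrone to the imine nitrogen, and O8-C1 joins the nitrone oxygen to the methylene end. C3-N5 drops to a single bond, and N4-C1 drops to a single bond. The formal charges on N5 and O8 are gone in the product, and C3 is drawn there as a stereocentre. The transition state in the calculation is exo, with the acetyl carbonyl group s-trans to the reacting C3-N5 double bond, and at that saddle point the reacting atoms form a ring of five atoms. No structure was relaxed in a solvent model: each such model acts on the gas-phase geometries as they are; as its zero a barrier has the separated molecules; the level is B3LYP-D3(BJ)/def2-SVP throughout, and the kind of energy is electronic. The barrier of this step is 13.9 kcal/mol in a conductor-like polarizable continuum model of acetonitrile, 13.2 kcal/mol in the SMD (solvation model based on density) continuum model of acetonitrile, and the shift is -0.7 kcal/mol. With 65 steps of this class counted, the barrier shifts by a median of -1.1 kcal/mol, in eight of ten steps by -1.7 kcal/mol to -0.6 kcal/mol; this step is one of the counted; it lies within that span. As for a further step of this class, take 1.1 kcal/mol off its barrier in the conductor-like model of acetonitrile to estimate the one in the SMD model of acetonitrile, plus or minus 0.6 kcal/mol (so far does the span reach from its median); the margin is on the shift alone, not on how true either model is; at 0.6 kcal/mol the margin is over half of the median's 1.1 kcal/mol: the rule says which way the barrier shifts rather than how far. Carried out on this step, the rule gives 13.9 kcal/mol less 1.1 kcal/mol, that is 12.8 kcal/mol; computed in the SMD model of acetonitrile, the barrier is 13.2 kcal/mol, so that 0.4 kcal/mol lies between the two, inside the margin; had nothing been taken off, 0.7 kcal/mol would lie between the two.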